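The ring in which the bonds change has five atoms, and it can be read off the 4-chlorophenyl member as drawn: `Clc1ccc([N:3]=[N+:9]=[N-:7])cc1.N#CC[CH:8]=[CH2:2]>>N#CC[C@H:8]1[N:7]=[N:9][N:3](c2ccc(Cl)cc2)[CH2:2]1`. N3, N9 and N7 are the three atoms of the nitrogen chain, and C2 and C8 are the two carbons of the double bond. Two bonds form, N3-C2 and N7-C8. C2-C8 drops to a single bond, and N3-N9 drops to a single bond too. How high is the climb for each member, and which other quantity changes along with it?

What differs from member to member? The partner `[CH2:2]=[CH:8]CC#N` stays the same in all nine, with a methylene between C8 and the cyano group. The one change sits on N3, the nitrogen that bonds to C2, at the opposite end of the chain from N7. The varied group therefore stands directly on a reacting atom.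

Six members carry a phenyl ring on N3, as in `[N-:7]=[N+:9]=[N:3]c1ccccc1Cl` and `[N-:7]=[N+:9]=[N:3]c1c(F)c(F)c(F)c(F)c1F`. In the 2-chlorophenyl member the chlorine stands on the ring carbon next to the one bonded to N3. In the 3-chlorophenyl, 3-fluorophenyl, 4-chlorophenyl and 4-fluorophenyl members the halogen stands one or two ring atoms beyond that. In the pentafluorophenyl member fluorine occupies all five remaining ring carbons. Two members put a saturated carbon on N3, the isopropyl member `CC(C)N=[N+]=[N-]` and the tert-butyl member `CC(C)(C)N=[N+]=[N-]`. The trimethylsilyl member `C[Si](C)(C)N=[N+]=[N-]` alone puts silicon there.

How high, then, are the barriers? The level is ωB97M-V/def2-TZVP//B3LYP-D3(BJ)/def2-SVP in the gas phase, the energies are given in electronic energy and a barrier is counted from the separated molecules, unless something else is named. Two of the single-halogen members stand side by side: the barrier in electronic energy above the separated molecules at ωB97M-V/def2-TZVP//B3LYP-D3(BJ)/def2-SVP in the gas phase for the 4-chlorophenyl member, 17.9 kcal/mol, and that for the 3-fluorophenyl member, 18.4 kcal/mol, are about the same. Next to them stands a barrier of 18.3 kcal/mol in electronic energy above the separated molecules at ωB97M-V/def2-TZVP//B3LYP-D3(BJ)/def2-SVP in the gas phase for the 3-chlorophenyl member. Fluorine on the ring gives another pair: the barrier in electronic energy above the separated molecules at ωB97M-V/def2-TZVP//B3LYP-D3(BJ)/def2-SVP in the gas phase for the 4-fluorophenyl member, 17.8 kcal/mol, is higher than that for the pentafluorophenyl member, 15.9 kcal/mol. The two groups with a saturated carbon on N3 make a pair of their own: the barrier in electronic energy above the separated molecules at ωB97M-V/def2-TZVP//B3LYP-D3(BJ)/def2-SVP in the gas phase for the isopropyl member, 17.4 kcal/mol, and that for the tert-butyl member, 17.5 kcal/mol, are about the same. The silicon group is set beside the ortho chlorine: the barrier in electronic energy above the separated molecules at ωB97M-V/def2-TZVP//B3LYP-D3(BJ)/def2-SVP in the gas phase for the 2-chlorophenyl member, 16.9 kcal/mol, is lower than that for the trimethylsilyl member, 19.7 kcal/mol. Across all nine, the calculation finds a range of 3.8 kcal/mol between the lowest and the highest value of the barrier in electronic energy above the separated molecules at ωB97M-V/def2-TZVP//B3LYP-D3(BJ)/def2-SVP in the gas phase in the series.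

Now the two new bonds at the transition state. Bond orders are Wiberg bond orders in the IAO basis, at B3LYP-D3(BJ)/def2-SVP. How evenly have they changed? For the isopropyl group the answer comes bond by bond: N3-C2 has made 36% of its change in bond order at the transition state of the isopropyl member, and N7-C8 has made 36% of its change in bond order. At the transition state of the isopropyl member, N3-C2 and N7-C8 are about equally far along, and the same structure carries a synchronicity of 0.99 at the transition state of the isopropyl member.

A ring on N3 brings its own numbers. With the 2-chlorophenyl group, the two forming bonds have made 38% of their change in bond order on average at the transition state of the 2-chlorophenyl member, and the saddle point carries a synchronicity of 0.96 at the transition state of the 2-chlorophenyl member. With the pentafluorophenyl ring, the two forming bonds have made 36% of their change in bond order on average at the transition state of the pentafluorophenyl member. Silicon on N3 is the case to read next: N3-C2 and N7-C8 are about equally far along at the transition state of the trimethylsilyl member, and the two forming bonds have made 40% of their change in bond order on average at the transition state of the trimethylsilyl member.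

Where on the path do these structures lie? The transition state of the trimethylsilyl member is central, while the transition state of the tert-butyl member is early.

One quantity remains: the energy of the product against the separate reactants. In rising order of the reaction energy in electronic energy between the separate, relaxed molecules of the two sides at ωB97M-V/def2-TZVP//B3LYP-D3(BJ)/def2-SVP in the gas phase: the 2-chlorophenyl member, -32.8 kcal/mol; the 3-chlorophenyl member, -31.4 kcal/mol, and the 3-fluorophenyl member, -31.4 kcal/mol, and the 4-chlorophenyl member, -31.3 kcal/mol, and the isopropyl member, -31.3 kcal/mol, and the 4-fluorophenyl member, -31.0 kcal/mol, and the tert-butyl member, -30.6 kcal/mol, and the pentafluorophenyl member, -30.4 kcal/mol, about the same; the trimethylsilyl member, -25.2 kcal/mol. Does the reaction energy go along with the barrier here? Among the nine members, in every pair that differs in both, the lower barrier in electronic energy above the separated molecules at ωB97M-V/def2-TZVP//B3LYP-D3(BJ)/def2-SVP in the gas phase goes with the lower reaction energy between the separate, relaxed molecules of the two sides; in six further pairs the barrier differs though the reaction energy does not.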